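Look first at what sits on the reacting atoms of the two molecules, `COC(=O)C[N+:2](=[CH2:4])[O-:5]` and `FC(F)(F)C[C:6]#[CH:3]`. In the first molecule, C4 is a bare methylene end, doubly bonded to N2. N2 carries a formal positive charge and a chain, and the ester group lies one methylene away from it. O5 is bonded to N2 and carries a formal negative charge. In the second molecule, C3 and C6 are joined by a triple bond. C3 carries a hydrogen, and C6 carries a methylene that leads on to the trifluoromethyl group.

What can happen when you bring them together? Each end of the first molecule needs a carbon of the second, and you can pair them in two ways. The substituted carbon at oxygen path is `COC(=O)C[N+:2](=[CH2:4])[O-:5].FC(F)(F)C[C:6]#[CH:3]>>COC(=O)C[N:2]1[CH2:4][CH:3]=[C:6](CC(F)(F)F)[O:5]1`. Here C4-C3 forms and O5-C6 forms. The substituted carbon at carbon path is `COC(=O)C[N+:2](=[CH2:4])[O-:5].FC(F)(F)C[C:6]#[CH:3]>>COC(=O)C[N:2]1[CH2:4][C:6](CC(F)(F)F)=[CH:3][O:5]1`. Here C4-C6 forms and O5-C3 forms. Each product holds a five-membered ring. N2 and O5 stay bonded to each other in that ring, and C3 and C6 stay joined, drawn with a double bond in each product. On both paths, C4-N2 drops to a single bond.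

Which pairing should you back from the structures alone? The forecaster reasoned that the small oxygen end would tolerate a substituent on its partner carbon far better than C4 would. It argued that C4 would feel the chain on the neighbouring N2. The forecaster thought that C6 at oxygen and the bare C3 at C4 would give the more open approach. The forecaster reasoned that the empty orbital of the first molecule would be concentrated on C4. It expected the filled orbital of the alkyne to be larger on C3, and it reasoned that this pairing would again join C4 to C3 and O5 to C6. The forecaster judged that the trifluoromethyl group would be too remote to invert this polarisation. The forecaster reasoned that the bare C4 would keep the penalty of the other orientation small. The forecaster expected that the substituted carbon at oxygen path would have the lower barrier, and it guessed a figure for the gap.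

Unless something else is named, barriers are counted from the separated molecules and given in electronic energy, in the gas phase, at ωB97M-V/def2-TZVP//B3LYP-D3(BJ)/def2-SVP. Take the two barriers: the blind forecast that the substituted carbon at oxygen path would have the lower barrier holds: the barrier in electronic energy above the separated molecules at ωB97M-V/def2-TZVP//B3LYP-D3(BJ)/def2-SVP in the gas phase on the substituted carbon at oxygen path, 7.5 kcal/mol, is lower than that on the substituted carbon at carbon path, 9.4 kcal/mol. And the size of the gap? The blind forecast of 2.0 kcal/mol for the gap by which the substituted carbon at oxygen path would lie below the other, both barriers taken in electronic energy above the separated molecules at ωB97M-V/def2-TZVP//B3LYP-D3(BJ)/def2-SVP in the gas phase, came out 0.1 kcal/mol too large, which counts as a hit.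

Where does that leave the fork? The substituted carbon at oxygen path is favoured over the substituted carbon at carbon path, of the paths computed, and in the calculation the barrier in electronic energy above the separated molecules at ωB97M-V/def2-TZVP//B3LYP-D3(BJ)/def2-SVP in the gas phase of the substituted carbon at oxygen path lies 1.9 kcal/mol below that of the substituted carbon at carbon path. For the two products, the reaction energy in electronic energy between the separate, relaxed molecules of the two sides at ωB97M-V/def2-TZVP//B3LYP-D3(BJ)/def2-SVP in the gas phase on the substituted carbon at oxygen path, -56.2 kcal/mol, is lower than that on the substituted carbon at carbon path, -54.3 kcal/mol.

Now go to the transition states, each with a ring of five reacting atoms. What do you use to describe them? The bond orders are of Wiberg's kind, in the IAO basis and the charges are IAO charges, at B3LYP-D3(BJ)/def2-SVP. The transition state is early in both paths. The two paths are about the same in the mean share of their change in bond order that the two forming bonds have made and the charge on C4, all at the transition state.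

Where do the two paths part? Take the balance between the two new bonds: the synchronicity at the transition state of the substituted carbon at carbon path, 0.95, is larger than that at the transition state of the substituted carbon at oxygen path, 0.87. At the transition state of the substituted carbon at carbon path, C4-C6 and O5-C3 are about equally far along.

Now the charges on the reacting atoms, where you can set the paths side by side. The substituted carbon at oxygen path shows O5 with a charge of -0.44 e at the transition state of the substituted carbon at oxygen path, C3 with a charge of -0.26 e and C6 with a charge of 0.01 e. The substituted carbon at carbon path shows O5 with a charge of -0.42 e at the transition state of the substituted carbon at carbon path, C3 with a charge of -0.15 e and C6 with a charge of -0.10 e.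

Finally, you can read a second pair of barriers for the same two paths: the barrier in electronic energy above the separated molecules at B3LYP-D3(BJ)/def2-SVP in the gas phase on the substituted carbon at oxygen path, 1.4 kcal/mol, is lower than that on the substituted carbon at carbon path, 2.8 kcal/mol.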